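To the forecaster, the first question on seeing these structures was which end of one molecule would meet which end of the other. Let us put the step on the board: `C[CH:9]=[N+:6]=[N-:8].C/[CH:2]=[CH:1]\C=O>>C[C@@H:9]1[N:6]=[N:8][C@@H:2](C)[C@H:1]1C=O`. The step drawn here, read from left to right, is a 1,3-dipolar cycloaddition of a diazo compound to an alkene. Partner A is `C[CH:9]=[N+:6]=[N-:8]`, which bears N6, N8 and C9, and partner B is `C/[CH:2]=[CH:1]\C=O`, which bears C1 and C2.

Let us read the drawing slowly. C9 carries a methyl group, C2 carries a methyl group, and C1 carries the aldehyde group. C9-C1 forms and N8-C2 forms, so a ring of five atoms closes. C9-N6 drops to a single bond, and so does C1-C2.

The forecaster reasoned that the diazo carbon should be the nucleophilic end and should attack C2. The drawing joins C9 to C1. So the forecaster judged this orientation to be the less common one. It expected a barrier above that of the electronically favoured path. It reasoned that the methyl group on the attacked carbon should push the barrier up as well.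

The forecaster pictured C9-C1 as the shorter of the two forming bonds at the saddle point. It reasoned that the bond from the nucleophilic diazo carbon to the conjugated alkene carbon should be the tighter contact, and that N8-C2 should stay the longer. The forecaster judged the transition state to be early. It reasoned that the forming bonds would still be long against their final values, and it expected the alkene to be only partly pyramidalized.

Now we turn to the calculation, taking one contact at a time and writing each beside its bond. We begin with the new carbon-carbon contact. The path ends with C9-C1 at 1.54 Å at the product end of the path, and the optimised saddle point has C9-C1 at 2.27 Å at the transition state. The forecast of 2.22 Å for C9-C1 turned out 0.05 Å too short, which counts as a hit.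

We move on to the nitrogen-carbon contact. The path ends with N8-C2 at 1.49 Å at the product end of the path, and the computed saddle point has N8-C2 at 2.16 Å at the transition state. The forecast of 2.50 Å for N8-C2 turned out 0.34 Å too long. The guess that C9-C1 would be the shorter of the two forming bonds at the saddle point did not hold.

Lengths are one scale, and we want a second one beside them. Before any bond order goes on the board, we fix the convention: the bond orders are of Wiberg's kind, in the IAO basis and the charges are IAO charges, at B3LYP-D3(BJ)/def2-SVP. The two new bonds show a bond order of 0.30 for C9-C1 at the transition state and a bond order of 0.36 for N8-C2. Around the ring we also write down a bond order of 1.30 for C9-N6, a bond order of 1.46 for C1-C2 and a bond order of 2.23 for N6-N8.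

How far along is the saddle point, then? C9-C1 stands at 31% of its change in bond order, and N8-C2 stands at 36% of its change in bond order. On average the two forming bonds stand at 34% of their change in bond order, with a synchronicity of 0.93 at the transition state. The blind forecast that the transition state would be early holds: the saddle point is early. Along the path N8-C2 and C9-C1 change together, and the path has a single stage.

Now we need energies, and they come with a convention of their own: the level is PBE0-D3(BJ)/def2-TZVP//B3LYP-D3(BJ)/def2-SVP in the gas phase, the energies are given in electronic energy with zero-point energy and a barrier is counted from the separated molecules, unless something else is named. We start with the frontier orbitals of the two partners, drawn as two short ladders side by side. The gap from the HOMO of partner A to the LUMO of partner B at B3LYP-D3(BJ)/def2-SVP, 4.0 eV, is smaller than the gap from the HOMO of partner B to the LUMO of partner A at B3LYP-D3(BJ)/def2-SVP, 5.7 eV. Turning to the charge at the saddle point, partner A has given up 0.14 e of charge at the transition state, and partner B has taken up 0.14 e of charge at the transition state.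

Next we split the climb into the price of bending each partner and the attraction between the bent partners. The 20.3 kcal/mol of electronic energy to distort partner A, the 7.4 kcal/mol of electronic energy to distort partner B and the electronic interaction energy of -20.0 kcal/mol between them add up to the barrier of 7.7 kcal/mol in electronic energy above the separated molecules at B3LYP-D3(BJ)/def2-SVP in the gas phase. Side by side on the board, the electronic distortion energy of partner B at B3LYP-D3(BJ)/def2-SVP in the gas phase, 7.4 kcal/mol, is smaller than that of partner A, 20.3 kcal/mol.

Let us look at the two ends of the step. Between them the calculation places a reaction energy that comes to -34.4 kcal/mol in electronic energy with zero-point energy between the separate, relaxed molecules of the two sides at PBE0-D3(BJ)/def2-TZVP//B3LYP-D3(BJ)/def2-SVP in the gas phase.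

One number is left to write down, the climb we began with. For the step as drawn, the calculation arrives at a barrier that comes to 9.0 kcal/mol in electronic energy with zero-point energy above the separated molecules at PBE0-D3(BJ)/def2-TZVP//B3LYP-D3(BJ)/def2-SVP in the gas phase. The blind forecast of 15.0 kcal/mol for the barrier in electronic energy with zero-point energy above the separated molecules at PBE0-D3(BJ)/def2-TZVP//B3LYP-D3(BJ)/def2-SVP in the gas phase turned out 6.0 kcal/mol too high.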